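`O=[C:4]=[C:7](F)F.FC(F)(F)[C:9]#[CH:8]`

Each partner carries fluorine at or next to a reacting atom: two fluorines sit directly on C7 of the ketene, and a trifluoromethyl group sits on C9 of the alkyne, whose other end, C8, bears hydrogen. The reaction as drawn is `O=[C:4]=[C:7](F)F.FC(F)(F)[C:9]#[CH:8]>>O=[C:4]1[C:7](F)(F)[CH:8]=[C:9]1C(F)(F)F`. As drawn, from left to right, this step is a [2+2] cycloaddition of a ketene with an alkyne to a cyclobutenone. On the left stand two molecules. The first, `O=[C:4]=[C:7](F)F`, is difluoroketene, a chain of oxygen, C4 and C7 joined by two double bonds. The second, `[CH:8]#[C:9]C(F)(F)F`, is trifluoropropyne, a terminal alkyne with its triple bond between C8 and C9. On the right stands one molecule, `O=[C:4]1[C:9](C(F)(F)F)=[CH:8][C:7]1(F)F`, which holds a four-membered ring. The two ends of the alkyne differ, and so do the two carbons of the ketene, so the drawing picks one of two pairings. The new bond C7-C8 joins the difluorinated carbon to the hydrogen-bearing alkyne carbon. The new bond C4-C9 joins the carbonyl carbon to the alkyne carbon that bears the trifluoromethyl group. The double bond C7-C4 drops to a single bond. C9-C8, a triple bond on the left, is drawn as a double bond on the right. As drawn, no bond is gone entirely from the product side. The geometries, the harmonic frequencies and the energies all come from one level, B3LYP-D3(BJ)/def2-SVP in the gas phase; each reaction energy is the difference between the separate, relaxed molecules of the two sides: what the product side has, less what the reactant side has; the class is one in which two molecules become one. The electronic reaction energy of this step, -73.6 kcal/mol, becomes -69.6 kcal/mol with zero-point energy: the correction amounts to +4.0 kcal/mol. Zero-point energy is what vibrations hold even at absolute zero; where two molecules join, part of their translation and rotation turns into new vibrations, which add to the product side's zero-point energy. Over all 22,029 computed steps in which two molecules become one, whatever their class, none larger than 28 non-hydrogen atoms, the median of the corrections is +4.5 kcal/mol and four in five fall between +3.4 kcal/mol and +5.6 kcal/mol; for a step whose class is not counted, that gives: electronic reaction energy plus 4.5 kcal/mol, margin 1.1 kcal/mol. That count is mostly of cycloadditions, though, and a whole class of any kind can lie outside its margin. Set apart as this class, 76 counted steps show a median correction of +4.0 kcal/mol, with +3.5 kcal/mol to +5.2 kcal/mol for four in five; the step told here stands inside that range. The reaction energy with zero-point energy of a further step of this class is estimated by its electronic reaction energy plus 4.0 kcal/mol, the margin being 1.2 kcal/mol, that range's farthest reach from its median; neither margin says how accurate a reaction energy is at this level: each measures the spread of the correction. Here the rule by the count of molecules yields -69.1 kcal/mol and the calculation -69.6 kcal/mol: a gap of 0.5 kcal/mol, inside that rule's margin of 1.1 kcal/mol. With the class's median, -73.6 kcal/mol plus 4.0 kcal/mol, the estimate for this step, -69.6 kcal/mol, meets the computed value to the tenth; the nearer estimate is the class's.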